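On the left of `CC(C)[CH-:7][N+:5](C)(C)[CH2:4][CH3:9]>>[CH2:9]=[CH2:4].CC(C)[CH2:7][N:5](C)C`, N5 carries a formal positive charge and four carbon groups: two methyl groups, an ethyl group bound through C4, and C7. C7 is the carbon with the formal negative charge, and it bears one hydrogen and an isopropyl group. Within the ethyl group, C4 is the methylene carbon on N5, and C9 is the terminal methyl carbon that holds H9. As drawn, from left to right, this step is an alpha',beta elimination of a free ammonium ylide over five centres, the ylide carbon taking the beta hydrogen, giving an alkene and a tertiary amine. H9-C9 breaks and H9-C7 forms, carrying H9 across to the ylide carbon. C4-N5 breaks, which parts the ethyl group from the nitrogen, and C9-C4 rises to a double bond. New on the right are ethene, built from C4 and C9, and an uncharged nitrogen N5, whose neighbour C7 now bears two hydrogens. On geometries from B3LYP-D3(BJ)/def2-SVP throughout: electronic energies in the gas phase, with barriers from the reactant at its lowest located minimum. Between B3LYP-D3(BJ)/def2-SVP and ωB97M-V/def2-TZVP this step's barrier moves by +6.0 kcal/mol: from 8.6 kcal/mol to 14.6 kcal/mol. In its class the 35 steps computed alike have a median move of +9.1 kcal/mol; eight of ten are found in the span from +6.4 kcal/mol to +10.0 kcal/mol: this step lies under the lower end of that span. The barrier at ωB97M-V/def2-TZVP of a next step computed alike is estimated by its barrier at B3LYP-D3(BJ)/def2-SVP with the class's median added, give or take 2.7 kcal/mol: among the steps counted the allowance covered eight of ten or more. With no median added, this step's two barriers, 8.6 kcal/mol and 14.6 kcal/mol, are 6.0 kcal/mol apart; the class's median added gives a sum of 17.7 kcal/mol, 3.1 kcal/mol away: outside the allowance. This step is itself among the 35 steps counted.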